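`C[CH:1]([OH:5])[NH:9][C:2](=O)O`

The ring of reacting atoms at the saddle point of this step has four atoms, C1, O5, C2 and N9, in the reaction `C[CH:1]([OH:5])[NH:9][C:2](=O)O>>[H]/[N:9]=[CH:1]\C.O=[C:2](O)[OH:5]`. The steps of one class all share one pattern of changing bonds between the same elements; in this step a carbon-oxygen bond forms, a carbon-nitrogen bond breaks, a carbon-oxygen bond breaks and a carbon-nitrogen single bond becomes a double bond; the members are steps that start from one molecule, taken from two public data sets and computed anew. The sorting looks at the changing bonds and at which of them share an atom, at nothing beyond in the molecule; the members hold up to 10 non-hydrogen atoms. The starting molecule is an open chain, a carbamic acid whose nitrogen bears a hydroxyethyl group. C1 has four different neighbours: a methyl group, a hydrogen, the hydroxyl oxygen O5 and the nitrogen N9. N9 carries one hydrogen and links C1 to C2. C2 is the acid carbon, and it bears a carbonyl oxygen and a second hydroxyl group beside N9, which makes three heteroatoms on that carbon. Counted along the chain, O5 and C2 lie three bonds apart, with C1 and N9 between them. The new bond C2-O5 joins these two ends. N9-C2 breaks and C1-O5 breaks, so the one molecule comes apart into two. C1-N9 rises to a double bond. One product is the imine of acetaldehyde, in which C1 bears the methyl group, a hydrogen and its double bond to N9, while N9 bears a hydrogen. The other product is carbonic acid, in which C2 bears three oxygens, and O5 is now one of its hydroxyl groups. In this class one molecule passes through the saddle point; its barriers here are measured from the minimum at the reactant end of the path, at B3LYP-D3(BJ)/def2-SVP, gas phase, on that level's own geometries and harmonic frequencies. Zero-point energy is what a molecule's vibrations keep at absolute zero; a barrier takes in its change from starting point to saddle point. This step's barrier goes from 68.5 kcal/mol in electronic energy to 65.7 kcal/mol with zero-point energy: by -2.8 kcal/mol. -3.2 kcal/mol is the median correction over 134 of the class's steps, and -4.0 kcal/mol to -2.3 kcal/mol holds four in five of them; the step told here lies inside that range. A margin of 0.9 kcal/mol around the electronic barrier less 3.2 kcal/mol took in at least four in five of these steps: keep it for a further step. Here: 68.5 kcal/mol less 3.2 kcal/mol leaves 65.3 kcal/mol, against 65.7 kcal/mol computed: 0.4 kcal/mol apart, inside the margin.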